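A: Start from `C=[C:2](C/[C:4](C)=[CH:8]/N)[O:7]N`. C2 carries a terminal methylene group and the oxygen O7, which bears an amino group. One methylene links C2 to C4. C4 holds a methyl group and is doubly bonded to C8, and C8 carries an amino group and a hydrogen.

B: And the product?

A: `C=[C:2]1C[C@@:4]1(C)[C@H:8](N)[O:7]N`. C2-C4 forms, and with the linking methylene that gives a three-membered carbon ring as drawn, the methylene group still on C2. C2-O7 breaks and C8-O7 forms. C4-C8 drops to a single bond.

B: So the oxygen leaves one carbon and arrives on another in the same step. Which atoms take part at the saddle point?

A: C2, C4, C8 and O7; at the transition state the reacting atoms form a ring of four atoms.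

B: How high is that saddle point, and how does the number depend on the level chosen? State your convention before any energy.

A: For the energies, what follows is electronic energy at B3LYP-D3(BJ)/def2-SVP in the gas phase wherever nothing else is named, with each barrier counted from the minimum at the reactant end of the path. The geometries were optimised there, and for this oxygen transfer the calculation finds a barrier of 76.0 kcal/mol in electronic energy above the minimum at the reactant end of the path at B3LYP-D3(BJ)/def2-SVP in the gas phase.

B: What do single points on those structures give?

A: One of them yields a barrier of 81.7 kcal/mol in electronic energy above the minimum at the reactant end of the path at M06-2X/def2-TZVP//B3LYP-D3(BJ)/def2-SVP in the gas phase. The other yields a barrier of 80.2 kcal/mol in electronic energy above the minimum at the reactant end of the path at ωB97M-V/def2-TZVP//B3LYP-D3(BJ)/def2-SVP in the gas phase.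

B: Where does the product minimum lie?

A: The optimisation level has a reaction energy in electronic energy between the minima at the two ends of the path at B3LYP-D3(BJ)/def2-SVP in the gas phase that comes to 19.9 kcal/mol. Next comes a reaction energy in electronic energy between the minima at the two ends of the path at M06-2X/def2-TZVP//B3LYP-D3(BJ)/def2-SVP in the gas phase that comes to 16.1 kcal/mol. Then comes a reaction energy in electronic energy between the minima at the two ends of the path at ωB97M-V/def2-TZVP//B3LYP-D3(BJ)/def2-SVP in the gas phase that comes to 17.3 kcal/mol.

B: Now the shifts in the barrier, in the same order of levels.

A: Set against B3LYP-D3(BJ)/def2-SVP, M06-2X/def2-TZVP//B3LYP-D3(BJ)/def2-SVP raises the barrier, counted from the minimum at the reactant end of the path, by 5.8 kcal/mol, both in electronic energy in the gas phase. Set against B3LYP-D3(BJ)/def2-SVP, ωB97M-V/def2-TZVP//B3LYP-D3(BJ)/def2-SVP raises the barrier, counted from the minimum at the reactant end of the path, by 4.3 kcal/mol, both in electronic energy in the gas phase.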